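`C1CC([CH2:4]/[CH:3]=[CH:5]\[CH:9]=[CH:1]/[CH:6]=[CH2:10])C1>>C1CC(/[CH:4]=[CH:3]/[CH:5]=[CH:9]\[CH:1]=[CH:6]/[CH3:10])C1`

`CC(C)O[CH2:4]/[CH:3]=[CH:5]\[CH:9]=[CH:1]/[CH:6]=[CH2:10]>>CC(C)O/[CH:4]=[CH:3]/[CH:5]=[CH:9]\[CH:1]=[CH:6]/[CH3:10]`

The two reactions drawn here belong to one class: read from left to right, each is a [1,7]-sigmatropic hydrogen shift.

Both reactions share one reacting frame: an open chain of seven carbon atoms, running C4, C3, C5, C9, C1, C6, C10, with double bonds at C3-C5, C9-C1 and C6-C10. C4 is the saturated carbon of this chain and carries H4, while C10 is its methylene end. In the cyclobutyl member and the isopropoxy member alike, the H4-C10 bond forms and the H4-C4 bond breaks. In the same step, C4-C3, C5-C9 and C1-C6 each rise to a double bond, and C3-C5, C9-C1 and C6-C10 each drop to a single bond. The one group that is changed sits on C4, an atom that loses a bond to H4. In the cyclobutyl member, C4 is bonded to a carbon atom of the cyclobutyl group; in the isopropoxy member, it is bonded to the oxygen atom of the isopropoxy group. The cyclobutyl group is a saturated ring of four carbon atoms. The isopropoxy group joins its oxygen atom to a carbon that carries two methyl groups. Each product is an open-chain triene with a methyl end at C10 and the changed group on the doubly bonded carbon C4.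

Every barrier below is an electronic energy at B3LYP-D3(BJ)/def2-SVP; both media use one set of geometries, optimised in the gas phase; for either member a barrier is the height above the reactant at its lowest located minimum; a gap is called only where it is larger than 1.0 kcal/mol.

The barriers in the gas phase are 20.7 kcal/mol for the cyclobutyl member and 19.0 kcal/mol for the isopropoxy member; the gap is 1.7 kcal/mol, and the lower barrier is the isopropoxy member's.

The cyclobutyl member comes to a barrier of 21.1 kcal/mol in a conductor-like polarizable continuum model of toluene, the isopropoxy member to one of 19.4 kcal/mol: the two lie 1.7 kcal/mol apart, and the isopropoxy member has the lower barrier.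

Between the gas phase and the conductor-like model of toluene the two barriers move by +0.4 kcal/mol (the cyclobutyl member) and +0.4 kcal/mol (the isopropoxy member); the gap, the isopropoxy member's barrier less the cyclobutyl member's, stays at -1.7 kcal/mol: unchanged to the tenth.

Taking the counted pairs of the class together, 164 pairs of 66 reactions, 0.3 kcal/mol is the median size of a barrier's move and 0.1 kcal/mol that of a gap's; eight of ten gaps move by 0.3 kcal/mol or less; of the 102 pairs whose gap is called in the gas phase, the order in the conductor-like model of toluene is the same in 98, the reverse in none and too close to call in 4; the count takes in this pair too.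

When a further pair of the class is taken up, take the gap in the gas phase as the estimate of the gap in the conductor-like model of toluene, usually to within 0.3 kcal/mol; the barriers themselves move at least twice as far: 0.3 kcal/mol in the median against 0.1 kcal/mol; these numbers leave aside how near the continuum model comes to the truth.

With 0.0 kcal/mol, the move of this pair's gap lies within the allowance of 0.3 kcal/mol; the pair's order holds: the isopropoxy member has the lower barrier in the gas phase and in the conductor-like model of toluene.

How often such an estimate holds was counted on some computed cases of the class; for further cases it may hold less often.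

Outside that comparison, on the same geometries, the more reliable ωB97M-V/def2-TZVP gives gas-phase barriers of 26.9 kcal/mol for the cyclobutyl member and 26.1 kcal/mol for the isopropoxy member.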